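I start with what is drawn. The reactant `C/[CH:5]=[CH:8]/[CH2:9][CH2:3]/[CH:1]=[CH:7]/c1ccoc1` has two double bonds, one between C5 and C8, the other between C1 and C7. C5 carries a methyl group. C7 carries a furan ring. C9 and C3 are methylene carbons, bonded to each other, and they link the two alkene units. C8 and C1 each carry one hydrogen. I read the reacting chain as C5, C8, C9, C3, C1, C7, with both substituents at its outer ends.

Now I commit to the bonds. C5-C7 forms. C9-C3 breaks. C8-C9 rises to a double bond. C3-C1 rises to a double bond. C5-C8 drops to a single bond. C1-C7 drops to a single bond. The whole change is `C/[CH:5]=[CH:8]/[CH2:9][CH2:3]/[CH:1]=[CH:7]/c1ccoc1>>C[C@@H:5]([CH:8]=[CH2:9])[C@H:7](c1ccoc1)[CH:1]=[CH2:3]`.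

Where is the fork? It lies in the arrangement alone. Both paths make and break these same bonds, through a ring of six atoms at the transition state. One path goes by the boat and ends at `[CH2:9]=[CH:8][C@H:5](C)[C@@H:7]([CH:1]=[CH2:3])c1ccoc1`. The other goes by the chair and ends at `[CH2:3]=[CH:1][C@H:7](c1ccoc1)[C@@H:5](C)[CH:8]=[CH2:9]`. The two products differ in the relative configuration of C5 and C7.

What would the structures lead one to expect? The forecaster reasoned that the methyl group and the furan ring would change little in the competition. It reasoned that the furan ring would support C7 equally well in either arrangement. The forecaster pictured the two allylic fragments eclipsed in the boat. It thought that C8 and C1 would be brought close there, with repulsion between their orbitals. The chair would stagger everything and keep the fragments offset. The forecaster expected that the chair path would have the lower barrier. The gap should be about the size seen for unsubstituted acyclic systems, somewhat moderated by the substituents.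

Now the energies. Energies are given in electronic energy at ωB97M-V/def2-TZVP//B3LYP-D3(BJ)/def2-SVP in the gas phase, unless something else is named, and a barrier is counted from the reactant at its lowest located minimum. The blind forecast that the chair path would have the lower barrier holds: the barrier in electronic energy above the reactant at its lowest located minimum at ωB97M-V/def2-TZVP//B3LYP-D3(BJ)/def2-SVP in the gas phase on the chair path, 40.0 kcal/mol, is lower than that on the boat path, 48.2 kcal/mol. On the size of the gap, the blind forecast of 6.0 kcal/mol for the gap by which the chair path would lie below the other, both barriers taken in electronic energy above the reactant at its lowest located minimum at ωB97M-V/def2-TZVP//B3LYP-D3(BJ)/def2-SVP in the gas phase, came out 2.2 kcal/mol too small.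

I write the outcome down plainly. The chair path is favoured over the boat path, of the paths computed. The barrier in electronic energy above the reactant at its lowest located minimum at ωB97M-V/def2-TZVP//B3LYP-D3(BJ)/def2-SVP in the gas phase of the chair path lies 8.2 kcal/mol below that of the boat path. A second set of energies stands beside these. The barrier in electronic energy above the reactant at its lowest located minimum at B3LYP-D3(BJ)/def2-SVP in the gas phase on the chair path, 34.4 kcal/mol, is lower than that on the boat path, 40.2 kcal/mol. What of the products? The reaction energy in electronic energy between the separate, relaxed molecules of the two sides at ωB97M-V/def2-TZVP//B3LYP-D3(BJ)/def2-SVP in the gas phase on the boat path, 5.4 kcal/mol, and that on the chair path, 5.4 kcal/mol, are about the same.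

Next I walk each path to its transition state. I begin with the boat. The optimised structure there has 2.34 Å for C5-C7 and 2.43 Å for C9-C3 at the boat transition state. How far have these bonds come? Bond orders are Wiberg bond orders in the IAO basis, at B3LYP-D3(BJ)/def2-SVP. The two forming and breaking bonds have made 55% of their change in bond order on average at the boat transition state, and C9-C3 is further along than C5-C7 at the boat transition state. The boat also has a synchronicity of 0.67 at the boat transition state.

I turn to the chair. Its structure has 2.17 Å for C5-C7 and 2.26 Å for C9-C3 at the chair transition state. The two forming and breaking bonds have made 55% of their change in bond order on average. The chair also has a synchronicity of 0.81 at the chair transition state.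

Now I set the two side by side, one question at a time. Progress comes up for comparison. The mean share of their change in bond order that the two forming and breaking bonds have made at the boat transition state, 55%, and that at the chair transition state, 55%, are about the same. On the position along the path, the transition state is central in both paths. Then the balance between the two bonds. The synchronicity at the chair transition state, 0.81, is larger than that at the boat transition state, 0.67.

Last, the distances. C5-C7 at the chair transition state, 2.17 Å, is shorter than that bond at the boat transition state, 2.34 Å. C9-C3 at the boat transition state, 2.43 Å, is longer than that bond at the chair transition state, 2.26 Å. Does the C9-C3 distance at the transition state go with the barrier in this pair?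

In this pair the lower barrier in electronic energy above the reactant at its lowest located minimum at ωB97M-V/def2-TZVP//B3LYP-D3(BJ)/def2-SVP in the gas phase goes with the shorter C9-C3 distance at the transition state.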